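`CC(=O)[C:2]#[N+:1][O-:7].C[C:6]#[C:8]C=O`

An acetyl group sits on C2 of one partner, and a formyl group on C8 and a methyl group on C6 of the other, in the reaction `CC(=O)[C:2]#[N+:1][O-:7].C[C:6]#[C:8]C=O>>CC(=O)[c:2]1[n:1][o:7][c:8](C=O)[c:6]1C`. The step drawn here, read from left to right, is a 1,3-dipolar cycloaddition of a nitrile oxide to an alkyne.

The nitrile oxide `CC(=O)[C:2]#[N+:1][O-:7]` brings three reacting atoms: C2, joined by a triple bond to N1, and O7, bonded to N1. N1 carries the formal positive charge and O7 the formal negative charge. Besides the triple bond, C2 has one substituent, the acetyl group, whose carbonyl carbon is attached directly to C2. The alkyne `C[C:6]#[C:8]C=O` brings two reacting atoms, C6 and C8, joined by a triple bond, and each of them carries one substituent. C6 bears the methyl group. C8 bears the formyl group, whose carbonyl carbon is attached directly to C8. One carbonyl group therefore stands next to a reacting atom in each partner, and both carbonyl groups are unchanged between the two sides of the drawn reaction. None of the reacting atoms bears a hydrogen.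

Two bonds form. C2-C6 joins the carbon end of the nitrile oxide to the methyl-bearing carbon of the alkyne, and O7-C8 joins its oxygen end to the formyl-bearing carbon. The product `CC(=O)[c:2]1[n:1][o:7][c:8](C=O)[c:6]1C` contains a new ring of five atoms, with O7 now bonded to both N1 and C8 and with no formal charge on N1 or O7. Drawn with alternating bonds, this ring has double bonds at C2-N1 and C6-C8.

Electronic energies in the gas phase, barriers from the separated molecules; both levels on geometries from B3LYP-D3(BJ)/def2-SVP. From M06-2X/def2-TZVP to ωB97M-V/def2-TZVP this step's barrier goes from 15.3 kcal/mol to 13.0 kcal/mol: by -2.3 kcal/mol. In its class, 111 steps computed alike, the same change comes to -2.9 kcal/mol in the median and to between -3.8 kcal/mol and -1.5 kcal/mol in eight of ten: this step lies inside that span. Add the class's median to a barrier at M06-2X/def2-TZVP: in eight of ten or more of these steps the sum lay within 1.4 kcal/mol of the barrier at ωB97M-V/def2-TZVP; on a next step of the class allow for as much. For this step too the sum came within the allowance: 12.4 kcal/mol, 0.6 kcal/mol from its barrier at ωB97M-V/def2-TZVP; without the median added the miss is 2.3 kcal/mol; this step is one of the 111 steps counted.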